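`C/[N+:8]([CH2-:4])=[CH:1]\C#N.C[CH:2]=[CH2:9]>>C[N:8]1[CH2:4][CH2:9][C@H:2](C)[C@H:1]1C#N`

`C/[N+:8]([CH2-:4])=[CH:1]\C#N.CC(=O)N[CH:2]=[CH2:9]>>CC(=O)N[C@@H:2]1[C@@H:1](C#N)[N:8](C)[CH2:4][CH2:9]1`

Taken from left to right as drawn, the one reaction is a 1,3-dipolar cycloaddition of an azomethine ylide to an alkene and so is the other.

One group separates the two drawings: the methyl member has a methyl group on C2 of the alkene, and the acetamido member has an acetamido group there, attached through its nitrogen. On the left-hand side of each reaction stand two molecules. One is the same azomethine ylide in both members: N8 bears a methyl group, the methylene end C4 and a double bond to C1, and C1 carries a cyano group. The other is the alkene, with C2 and its terminal carbon C9. The right-hand side of each reaction is one molecule, a five-membered ring with one nitrogen in it. In both members the right-hand side has two bonds that the left-hand side lacks: C1-C2 and C4-C9. C2-C9 drops to a single bond, the double bond from N8 to C1 is drawn single, and the formal charges on N8 and C4 are gone. The changed group stands on C2 on both sides, directly on an atom whose bonds change; on the right-hand side, C2 is a ring carbon bonded to C1 and C9. In the acetamido member the group's carbonyl carbon is attached to its nitrogen, one atom off C2.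

Neither the kind of energy nor the medium changes: each number is an electronic reaction energy in the gas phase; a reaction energy is, for both members, the difference between the separate, relaxed molecules of the two sides, left-hand side subtracted from right-hand side; reaction energies are ranked with their signs, the more negative being the lower, and not ranked at 1.0 kcal/mol or less apart; at neither level is a structure relaxed again: reactants and products stand as optimised at B3LYP-D3(BJ)/def2-SVP.

At B3LYP-D3(BJ)/def2-SVP the methyl member shows a reaction energy of -57.7 kcal/mol, the acetamido member one of -54.3 kcal/mol, so that the methyl member lies 3.4 kcal/mol lower.

The methyl member has a reaction energy of -65.2 kcal/mol at ωB97M-V/def2-TZVP, the acetamido member one of -62.6 kcal/mol; the two differ by 2.6 kcal/mol, with the methyl member the lower.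

Subtracting the methyl member's reaction energy from the acetamido member's gives the energy of a formal exchange: the acetamido member's reaction forwards, the methyl member's backwards.

From B3LYP-D3(BJ)/def2-SVP to ωB97M-V/def2-TZVP, -7.5 kcal/mol is the shift of the methyl member's reaction energy and -8.3 kcal/mol that of the acetamido member's; the difference between the two changes by 0.8 kcal/mol, from +3.4 kcal/mol to +2.6 kcal/mol.

From 354 reactions of this class 381 pairs were formed and counted: signs aside, the median is 6.8 kcal/mol for a reaction energy's shift and 0.6 kcal/mol for a difference's change, and 1.3 kcal/mol bounds the change in eight pairs out of ten; of 298 pairs with a lower member at B3LYP-D3(BJ)/def2-SVP, that member is still the lower at ωB97M-V/def2-TZVP in 265, the other one in 1, and the call is too close in 32; that count includes this pair.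

If a further pair from the class is to be judged, the difference at B3LYP-D3(BJ)/def2-SVP serves as the estimate at ωB97M-V/def2-TZVP, to within 1.3 kcal/mol eight times out of ten; the lower member stays the lower in 265 of 298 pairs that can be ranked; single reaction energies are shifted at least twice as much, 6.8 kcal/mol against 0.6 kcal/mol in the median; whether either level is right in itself, these counts do not say.

Carried over unchanged, this pair's difference would be off by 0.8 kcal/mol, within the 1.3 kcal/mol allowed; the ranking is the same both times: the methyl member lies lower at B3LYP-D3(BJ)/def2-SVP and at ωB97M-V/def2-TZVP.

How often such an estimate holds was counted on some computed cases of the class; for further cases it may hold less often.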